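Two bonds have to be made and one broken in `N#Cc1cccc([C:3]#[CH:4])c1.C[S:9][OH:8]>>C[S@:9]([C:3](c1cccc(C#N)c1)=[CH2:4])=[O:8]`: C4-H8 and C3-S9 form, and O8-H8 breaks. As drawn, from left to right, this step is a syn addition of a sulfenic acid to an alkyne over five centres, giving the vinyl sulfoxide.

The alkyne `[CH:4]#[C:3]c1cccc(C#N)c1` is terminal: C4 carries a hydrogen of its own, and C3 carries the benzene ring, which has a cyano group meta to the alkyne. The sulfenic acid `C[S:9][OH:8]` has a methyl group and O8 on S9, and H8 is bonded to O8. Across the arrow, H8 ends on C4, S9 ends on C3, and O8 stays on S9. The sulfur atom S9 has three neighbours in the product: the methyl carbon, O8 and C3. The product `[CH2:4]=[C:3](c1cccc(C#N)c1)[S@@:9](C)=[O:8]` holds C4-C3 as a double bond, drawn triple in the alkyne, and S9-O8 as a double bond, drawn single in the sulfenic acid, and C4 has become a methylene end that includes the former H8.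

The saddle point for this change and the minima on both sides were optimised at B3LYP-D3(BJ)/def2-SVP; M06-2X/6-311+G(d,p) and PBE0-D3(BJ)/def2-TZVP are single points on those structures. How high is the barrier of this step? How far does that number differ from level to level, and which way does each level shift it?

Unless the sentence names something else, read every energy as electronic energy at B3LYP-D3(BJ)/def2-SVP in the gas phase and every barrier as measured from the separated molecules.

The shifts come ahead of the barriers themselves, one single-point level at a time. Set against B3LYP-D3(BJ)/def2-SVP, M06-2X/6-311+G(d,p)//B3LYP-D3(BJ)/def2-SVP raises the barrier, counted from the separated molecules, by 8.7 kcal/mol; both barriers are in electronic energy in the gas phase. The second single-point level comes next. Set against B3LYP-D3(BJ)/def2-SVP, PBE0-D3(BJ)/def2-TZVP//B3LYP-D3(BJ)/def2-SVP lowers the barrier, counted from the separated molecules, by 1.7 kcal/mol; both barriers are in electronic energy in the gas phase.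

The barriers themselves now follow, with the level of the geometry in front and the single points in the same order. One set of structures, the saddle point and the minima on both sides as optimised at B3LYP-D3(BJ)/def2-SVP, gives a barrier in electronic energy above the separated molecules in the gas phase of 6.2 kcal/mol at B3LYP-D3(BJ)/def2-SVP, 14.9 kcal/mol at M06-2X/6-311+G(d,p) and 4.5 kcal/mol at PBE0-D3(BJ)/def2-TZVP.

What remains open is the energy of the whole step, from the two reactants to the product. For the step as drawn, the calculation arrives at a reaction energy of -26.7 kcal/mol at B3LYP-D3(BJ)/def2-SVP in the gas phase, in electronic energy, between the separate, relaxed molecules of the two sides. The next level in the order assigns the step a reaction energy of -21.0 kcal/mol at M06-2X/6-311+G(d,p)//B3LYP-D3(BJ)/def2-SVP in the gas phase, in electronic energy, between the separate, relaxed molecules of the two sides. The remaining level assigns it a reaction energy of -37.7 kcal/mol at PBE0-D3(BJ)/def2-TZVP//B3LYP-D3(BJ)/def2-SVP in the gas phase, in electronic energy, between the separate, relaxed molecules of the two sides. Outside that comparison, ωB97M-V/def2-TZVP, which benchmarks usually find more accurate, gives this step a barrier of 12.3 kcal/mol and a reaction energy of -31.3 kcal/mol on the same geometries.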